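`C/[N:1]=[C:8](\C(F)(F)F)[O:6][c:3]1ccc(C=O)cc1>>C[N:1]([C:8](C(F)(F)F)=[O:6])[c:3]1ccc(C=O)cc1`

`C/[N:1]=[C:8](\C(F)(F)F)[O:6][c:3]1ccc([N+](=O)[O-])cc1>>C[N:1]([C:8](C(F)(F)F)=[O:6])[c:3]1ccc([N+](=O)[O-])cc1`

Each of the two reactions drawn here, read from left to right, is a Chapman rearrangement.

Single change between the two structures: the substituent on the aryl ring. The formyl member has a formyl group there, attached through its carbon; the nitro member has a nitro group, attached through its nitrogen. Everything else in the drawings is common to both.

Each reactant is an imidate. C8 carries a trifluoromethyl group, has a double bond to N1 and a single bond to O6. N1 also bears a methyl group, and O6 links C8 to C3, a carbon of the six-membered aromatic ring.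

The changed group sits para to C3, on the ring carbon directly opposite it. That places it further off: it is on no atom that gains or loses a bond and on no neighbour of one, with two ring carbons between its ring carbon and C3 along either side of the ring.

The bond changes are the same in both reactions. C3-N1 forms and C3-O6 breaks, and the aryl ring ends on N1. C8-N1 drops to a single bond, and O6-C8 rises to a double bond.

Each product is a tertiary amide. N1 bears the methyl group, the aryl ring and C8, while C8 is now a carbonyl carbon with O6 as its oxygen and keeps its trifluoromethyl group. The formyl group and the nitro group stay in place, opposite C3 on their rings.

Both media are asked on one set of geometries, optimised in the gas phase; the numbers compared are electronic energies at B3LYP-D3(BJ)/def2-SVP; gaps of 1.0 kcal/mol or less are left uncalled; the zero of both barriers is the reactant at its lowest located minimum.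

In the gas phase the barrier is 41.2 kcal/mol for the formyl member and 40.5 kcal/mol for the nitro member; at 0.7 kcal/mol apart the two are too close to call.

The formyl member comes to a barrier of 37.9 kcal/mol in a conductor-like polarizable continuum model of acetonitrile, the nitro member to one of 36.5 kcal/mol: the two lie 1.4 kcal/mol apart, and the nitro member has the lower barrier.

The barriers move by -3.3 kcal/mol for the formyl member and by -4.0 kcal/mol for the nitro member between the gas phase and the conductor-like model of acetonitrile; the nitro member's barrier less the formyl member's makes a gap of -0.7 kcal/mol before the change and of -1.4 kcal/mol after, a move of 0.7 kcal/mol.

With 178 pairs of 132 reactions of this class counted, a gap moves by 0.7 kcal/mol in the median where a barrier moves by 2.1 kcal/mol (sizes alone), and by 1.6 kcal/mol or less in eight pairs of ten; among the 99 pairs with a called gap in the gas phase the order is the same in the conductor-like model of acetonitrile for 77, the other way round for none and too close to call for 22; this pair is among those counted.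

Should a further pair of this class come up, the gap in the conductor-like model of acetonitrile is usually found within 1.6 kcal/mol of the gap in the gas phase; a barrier by itself moves by 2.1 kcal/mol in the median, at least twice as far as a gap (0.7 kcal/mol); none of these numbers says how accurate the continuum model is.

This pair's own move of the gap, 0.7 kcal/mol, lies within the 1.6 kcal/mol of eight in ten; too close to call in the gas phase, the pair's order is called in the conductor-like model of acetonitrile: the nitro member has the lower barrier.

How often such an estimate holds was counted on some computed cases of the class; for further cases it may hold less often.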